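What could the forecaster see in this case? It had the structures, the bonds that change, the level, the medium and the questions asked, and it had no number of the calculation. The step under discussion is `[CH2:6]=[NH+:2][CH2-:1].C/[CH:8]=[CH:9]\CC#N>>C[C@@H:8]1[CH2:6][NH:2][CH2:1][C@@H:9]1CC#N`. As drawn, from left to right, this step is a 1,3-dipolar cycloaddition of an azomethine ylide to an alkene. Partner A is `[CH2:6]=[NH+:2][CH2-:1]`, which bears C1, N2 and C6, and partner B is `C/[CH:8]=[CH:9]\CC#N`, which bears C8 and C9. Partner A carries two unsubstituted methylene ends, C1 and C6, with N2 between them. Partner B carries a methyl group on C8 and a cyanomethyl group on C9, and these two groups stand cis across the double bond. Two bonds form, C6-C8 and C1-C9, while C8-C9 and C6-N2 each drop to a single bond. The drawn product has a five-membered ring made up of N2, C1, C9, C8 and C6, with the two groups of partner B still on it.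

The forecaster reasoned that the two alike ends of partner A left only the alkene to set the forming bonds apart. It thought that the cyano group, one carbon removed from the double bond, would act on C9 only weakly. The forecaster concluded that this weak pull would make C8 marginally the better acceptor for C6. It expected the two forming bonds to be nearly equal in length, with C6-C8 very slightly the shorter. The forecaster argued that an alkene without an activating group would leave a real electronic barrier, and that the entropic penalty of ordering the two partners would add to it. The transition state should come early with both forming bonds long, since the step should be strongly exothermic and the dipole highly reactive.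

The calculation locates the saddle point with a single imaginary frequency of 296i cm-1. The reacting atoms there form a ring of five atoms, in the endo arrangement, with methyl as the reference group. The path has a single stage.

The next question is the geometry of the two new contacts. The optimised structure has a C6-C8 distance of 2.43 Å at the transition state, set against a C6-C8 distance of 1.56 Å at the product end of the path. The blind forecast of 2.22 Å for C6-C8 at the transition state came out 0.21 Å too short. For the other contact, the same structure has a C1-C9 distance of 2.53 Å, set against a C1-C9 distance of 1.54 Å at the product end of the path. The blind forecast of 2.28 Å for C1-C9 at the transition state came out 0.25 Å too short. Side by side, C6-C8 at the transition state, 2.43 Å, is shorter than C1-C9, 2.53 Å. In the imaginary mode, C6-C8 makes up 57% of the stretching of the two forming bonds in the imaginary mode, and C1-C9 makes up 43% of the stretching of the two forming bonds in the imaginary mode.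

Lengths alone leave open how much bonding has developed. By bond order is meant the Wiberg bond order in the IAO basis, by charge the IAO charge, at B3LYP-D3(BJ)/def2-SVP. The saddle point has C6-C8 with a bond order of 0.27 at the transition state and C1-C9 with a bond order of 0.24. Within the partners, the computed structure carries C6-N2 with a bond order of 1.35, N2-C1 with a bond order of 1.36 and C8-C9 with a bond order of 1.64. C6-C8 has covered 25% of the way to its product bond order, and C1-C9 has covered 22% of the way to its product bond order. C6-C8 and C1-C9 are about equally far along at the transition state. The two forming bonds have made 24% of their change in bond order on average at the transition state. The blind forecast that the transition state would be early holds: the transition state is early.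

What does it cost to reach this geometry? The setting, unless another is named: free energy (harmonic, 1 M), ωB97M-V/def2-TZVP//B3LYP-D3(BJ)/def2-SVP, the gas phase, with a barrier measured from the complex of the two partners. The electronic distortion energy of partner A at B3LYP-D3(BJ)/def2-SVP in the gas phase, 6.3 kcal/mol, and that of partner B, 6.1 kcal/mol, are about the same. Against these two costs stands an electronic interaction energy of -19.0 kcal/mol between the two distorted partners at the transition state at B3LYP-D3(BJ)/def2-SVP in the gas phase.

The orbitals come next. The gap from the HOMO of partner B to the LUMO of partner A at B3LYP-D3(BJ)/def2-SVP, 7.5 eV, is larger than the gap from the HOMO of partner A to the LUMO of partner B at B3LYP-D3(BJ)/def2-SVP, 4.1 eV. In the computed structure, partner A has given up 0.15 e of charge at the transition state, and partner B has taken up 0.15 e of charge at the transition state.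

Two energies of the whole step remain. Between its two ends the path has a -57.6 kcal/mol reaction energy at ωB97M-V/def2-TZVP//B3LYP-D3(BJ)/def2-SVP in the gas phase, in free energy (harmonic, 1 M), between the minima at the two ends of the path. The climb to the saddle point comes out as a barrier of 7.9 kcal/mol at ωB97M-V/def2-TZVP//B3LYP-D3(BJ)/def2-SVP in the gas phase, in free energy (harmonic, 1 M), above the complex of the two partners. The blind forecast of 18.0 kcal/mol for the barrier in free energy (harmonic, 1 M) above the complex of the two partners at ωB97M-V/def2-TZVP//B3LYP-D3(BJ)/def2-SVP in the gas phase came out 10.1 kcal/mol too high.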